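Reaction as drawn: `C[C@H:7]1[CH:5]=[C:6](C2CCCC2)[CH2:9][S:8]1(=O)=O>>C/[CH:7]=[CH:5]\[C:6](C1CCCC1)=[CH2:9].O=[S:8]=O`. Groups on the reacting atoms: C7 carries a methyl group and one hydrogen and is a stereocentre; C9 is a plain methylene; C6 carries a cyclopentyl group; C5 carries one hydrogen. C5 and C6 are the two double-bond carbons, with C5 bonded to C7 and C6 bonded to C9. S8 is bonded to both C7 and C9 and carries two oxygens, each drawn with a double bond. The reactant is a cyclic sulfone: a five-membered ring of four carbons and one sulfur, holding one carbon-carbon double bond. Two carbon-sulfur bonds break, C7-S8 and C9-S8, and S8 leaves with its two oxygens as sulfur dioxide. What stays behind is an open-chain diene: C7-C5 rises to a double bond, drawn with the methyl group and C6 cis, and C7 is a stereocentre no longer; C6-C9 rises to a double bond, with C9 now a terminal methylene; C5-C6 drops to a single bond. This reaction's class has a card (the numbers of one class's reactions, counted together), which rests on 35 reactions of our own computing; each is, as drawn, a cheletropic loss of sulfur dioxide from a 3-sulfolene to a diene; all of them start from a 3-sulfolene with a methyl group on a saturated ring carbon and a group on a double-bond carbon; the card takes, of each reaction, the path that forms the new stereogenic double bond in the (Z) form. The card's reactions differ from one another in the group on the double-bond carbon farther from the methyl group; in all else that is drawn they are alike. All energies here are electronic, at ωB97M-V/def2-TZVP//B3LYP-D3(BJ)/def2-SVP in the gas phase, and a barrier is measured from the minimum at the reactant end of the path. The card's median barrier is 37.7 kcal/mol, and eight of ten of its barriers lie between 36.5 kcal/mol and 39.0 kcal/mol. On its own members, one left out at a time, the card's estimate errs by 0.9 kcal/mol on the mean and stays within two kcal/mol for 94% of them. The card's estimate for this reaction, made without it, comes to 37.7 kcal/mol. This reaction's barrier from the calculation itself is 38.9 kcal/mol. This reaction's barrier falls at the upper edge of the span of eight of ten of the card's barriers, within 0.1 kcal/mol of that end. 1.2 kcal/mol too low: so the estimate came out, a miss larger than the card's mean error of 0.9 kcal/mol. For the two breaking bonds the card keeps two counts: one of the shorter and one of the longer in each reaction; at the saddle point, for the shorter breaking bond (C9-S8 here) eight of ten of the card's reactions have 2.16 Å to 2.30 Å, the card estimates 2.24 Å, and the calculation gives 2.23 Å; for the longer breaking bond (C7-S8 here) eight of ten of the card's reactions have 2.42 Å to 2.52 Å, the card estimates 2.47 Å, and the calculation gives 2.45 Å.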